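How high is the barrier for `C[C:5]#[CH:4].c1cc([S:7][OH:9])ccn1>>C[C:5](=[CH2:4])[S@:7](c1ccncc1)=[O:9]`, and how much does that number change from one level of theory to another?

Let us start with the bonds. C4-H9 and C5-S7 have to form, and O9-H9 has to break. Now read the two sides of the arrow with me. On the left, H9 is attached to O9, and O9 is attached to S7, which also carries the pyridine ring. C4 is the end carbon of the alkyne, and C5 is the carbon that carries the methyl group. On the right, the former H9 is attached to C4, S7 is attached to C5, and O9 remains on S7 as the sulfoxide oxygen. As drawn, from left to right, this step is a syn addition of a sulfenic acid to an alkyne over five centres, giving the vinyl sulfoxide.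

The saddle point and the minima on both sides were optimised at B3LYP-D3(BJ)/def2-SVP, the geometry's own level. Every other level in this answer is a single point on those same geometries. Three questions are open. How high is the barrier at the geometry's own level? What does each of the other levels do to it? And what becomes of the reaction energy?

For the numbers that come now, unless something else is named, an energy here is an electronic energy at B3LYP-D3(BJ)/def2-SVP in the gas phase, and a barrier is counted from the separated molecules.

Take the shifts first, one functional after another. Set against B3LYP-D3(BJ)/def2-SVP, B3LYP/6-31G(d)//B3LYP-D3(BJ)/def2-SVP raises the barrier, counted from the separated molecules, by 5.6 kcal/mol, both in electronic energy in the gas phase. The next single point keeps that basis set and carries the dispersion term. Set against B3LYP-D3(BJ)/def2-SVP, B3LYP-D3(BJ)/6-31G(d)//B3LYP-D3(BJ)/def2-SVP lowers the barrier, counted from the separated molecules, by 1.3 kcal/mol, both in electronic energy in the gas phase. A third stays with this functional on another basis set. Set against B3LYP-D3(BJ)/def2-SVP, B3LYP-D3(BJ)/def2-TZVP//B3LYP-D3(BJ)/def2-SVP raises the barrier, counted from the separated molecules, by 1.2 kcal/mol, both in electronic energy in the gas phase. Now a different functional. Set against B3LYP-D3(BJ)/def2-SVP, M06-2X/6-311+G(d,p)//B3LYP-D3(BJ)/def2-SVP raises the barrier, counted from the separated molecules, by 9.2 kcal/mol, both in electronic energy in the gas phase. And then a further functional. Set against B3LYP-D3(BJ)/def2-SVP, ωB97M-V/def2-TZVP//B3LYP-D3(BJ)/def2-SVP raises the barrier, counted from the separated molecules, by 6.2 kcal/mol, both in electronic energy in the gas phase.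

Now the barriers themselves, with the geometry's own level at the head of the row. Keeping the structures of the saddle point and of the minima on both sides as B3LYP-D3(BJ)/def2-SVP gave them, the barrier in electronic energy above the separated molecules in the gas phase is 7.8 kcal/mol at B3LYP-D3(BJ)/def2-SVP, 13.4 kcal/mol at B3LYP/6-31G(d), 6.5 kcal/mol at B3LYP-D3(BJ)/6-31G(d), 9.0 kcal/mol at B3LYP-D3(BJ)/def2-TZVP, 17.0 kcal/mol at M06-2X/6-311+G(d,p) and 14.0 kcal/mol at ωB97M-V/def2-TZVP.

The reaction energies come in the same order. The calculation assigns this step a -22.9 kcal/mol reaction energy in electronic energy between the separate, relaxed molecules of the two sides at B3LYP-D3(BJ)/def2-SVP in the gas phase. Next stands a -21.9 kcal/mol reaction energy in electronic energy between the separate, relaxed molecules of the two sides at B3LYP/6-31G(d)//B3LYP-D3(BJ)/def2-SVP in the gas phase. Then comes a -29.4 kcal/mol reaction energy in electronic energy between the separate, relaxed molecules of the two sides at B3LYP-D3(BJ)/6-31G(d)//B3LYP-D3(BJ)/def2-SVP in the gas phase. The row continues with a -29.1 kcal/mol reaction energy in electronic energy between the separate, relaxed molecules of the two sides at B3LYP-D3(BJ)/def2-TZVP//B3LYP-D3(BJ)/def2-SVP in the gas phase. After that stands a -17.5 kcal/mol reaction energy in electronic energy between the separate, relaxed molecules of the two sides at M06-2X/6-311+G(d,p)//B3LYP-D3(BJ)/def2-SVP in the gas phase. The row closes with a -27.6 kcal/mol reaction energy in electronic energy between the separate, relaxed molecules of the two sides at ωB97M-V/def2-TZVP//B3LYP-D3(BJ)/def2-SVP in the gas phase.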